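Start with what you can read off the drawing, `[H]/N=N/C(=C)[NH:7][CH:4]=O>>[H][H].[H]/N=N/C(=C)[N:7]=[C:4]=O`: a formyl group sits on nitrogen N7, its carbon C4 bears H4 and a doubly bonded oxygen, and the same nitrogen bears H7. The bonds that change in this step: a hydrogen-hydrogen bond forms, a carbon-hydrogen bond breaks, a hydrogen-nitrogen bond breaks and a carbon-nitrogen single bond becomes a double bond; the members of its class, steps that start from one molecule, drawn from two public data sets and recomputed here, share this pattern. The class takes in which changing bonds share an atom and leaves out all else in a structure; in size the members go up to 8 non-hydrogen atoms. What is the rest of the reactant, `[H]/N=N/C(=C)[NH:7][CH:4]=O`? The third bond of N7 runs to a vinyl carbon, and that carbon bears a terminal methylene group and a diazene chain, a nitrogen-nitrogen double bond that ends in a hydrogen. How far apart are the two hydrogens as drawn? H7 and H4 sit on neighbouring atoms, joined by N7-C4. Now you follow the bonds. C4-H4 breaks, N7-H7 breaks, and H7-H4 forms. At the saddle point, H7, H4, C4 and N7 form a ring of four atoms. What do you get at the far end? Two molecules: dihydrogen, `[H][H]`, and `[H]/N=N/C(=C)[N:7]=[C:4]=O`. In the second of these, N7-C4 rises to a double bond, and an isocyanate group stands on the vinyl carbon: C4 bears two double bonds, one to N7 and one to oxygen, and N7 and C4 bear no hydrogen. One level throughout, B3LYP-D3(BJ)/def2-SVP, gas phase, geometries and harmonic frequencies included; in this class one molecule passes through the saddle point; each barrier is taken from the minimum at the reactant end of the path. The zero-point energy is the vibrational energy left at absolute zero; the saddle point's share less the starting point's is added to the electronic barrier. This step's barrier is 84.9 kcal/mol in electronic energy and 77.9 kcal/mol with zero-point energy: a correction of -7.0 kcal/mol. 50 of this class's steps give a median correction of -6.8 kcal/mol; their middle four fifths span -8.1 kcal/mol to -6.3 kcal/mol; the step told here lies inside that range. For a further step of the class: its electronic barrier less 6.8 kcal/mol, margin 1.3 kcal/mol: enough in at least four of five counted steps. Here: 78.1 kcal/mol with the median correction, 77.9 kcal/mol by the calculation: 0.2 kcal/mol apart, inside the margin.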